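`N#CC[N:6]=[N+:1]=[N-:4].C[C:8]#[C:3]C#N`

Five atoms make up the ring in which the bonds change at the saddle point: N6, N1 and N4 of the azide, C8 and C3 of the alkyne. The azide is `N#CC[N:6]=[N+:1]=[N-:4]`, with a cyanomethyl group on N6 and the formal negative charge on N4. The alkyne is `C[C:8]#[C:3]C#N`, with a methyl group on C8 and a cyano group on C3. Two bonds form in the same step. N6-C8 is a new bond that joins the substituted nitrogen to the methyl-bearing carbon. N4-C3 is a new bond that joins the terminal nitrogen to the cyano-bearing carbon. The product is the triazole `C[c:8]1[n:6](CC#N)[n:1][n:4][c:3]1C#N`, where the methyl group and the cyanomethyl group sit on neighbouring ring atoms.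

For somebody who wants to make this triazole, two questions come up. How high is the climb to the saddle point? And how far does the answer depend on the level that is asked?

A word on conventions comes before any energy: what follows is electronic energy at B3LYP-D3(BJ)/def2-SVP in the gas phase wherever nothing else is named, with each barrier counted from the separated molecules. The saddle point and the minima on both sides were optimised at that level, and every other level is a single point on those structures. At the geometry's own level the calculation finds a barrier of 15.6 kcal/mol in electronic energy above the separated molecules at B3LYP-D3(BJ)/def2-SVP in the gas phase. The ring closure itself comes with a reaction energy in electronic energy between the separate, relaxed molecules of the two sides at B3LYP-D3(BJ)/def2-SVP in the gas phase that comes to -69.3 kcal/mol.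

Now the other levels, one after another. Next in line, the computed result is a barrier of 21.3 kcal/mol in electronic energy above the separated molecules at B3LYP/6-31G(d)//B3LYP-D3(BJ)/def2-SVP in the gas phase. Set against the geometry's own level, in electronic energy in the gas phase, the change from B3LYP-D3(BJ)/def2-SVP to B3LYP/6-31G(d)//B3LYP-D3(BJ)/def2-SVP raises the barrier, counted from the separated molecules, by 5.7 kcal/mol.

The following single point yields a barrier of 19.1 kcal/mol in electronic energy above the separated molecules at B3LYP-D3(BJ)/def2-TZVP//B3LYP-D3(BJ)/def2-SVP in the gas phase. Here in electronic energy in the gas phase, the change from B3LYP-D3(BJ)/def2-SVP to B3LYP-D3(BJ)/def2-TZVP//B3LYP-D3(BJ)/def2-SVP raises the barrier, counted from the separated molecules, by 3.5 kcal/mol.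

Then comes a barrier of 18.4 kcal/mol in electronic energy above the separated molecules at PBE0-D3(BJ)/def2-TZVP//B3LYP-D3(BJ)/def2-SVP in the gas phase. For this level, in electronic energy in the gas phase, the change from B3LYP-D3(BJ)/def2-SVP to PBE0-D3(BJ)/def2-TZVP//B3LYP-D3(BJ)/def2-SVP raises the barrier, counted from the separated molecules, by 2.8 kcal/mol.

Two levels remain. One of them returns a barrier of 19.1 kcal/mol in electronic energy above the separated molecules at ωB97X-D/def2-SVP//B3LYP-D3(BJ)/def2-SVP in the gas phase. Against the starting value, in electronic energy in the gas phase, the change from B3LYP-D3(BJ)/def2-SVP to ωB97X-D/def2-SVP//B3LYP-D3(BJ)/def2-SVP raises the barrier, counted from the separated molecules, by 3.5 kcal/mol.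

What does the remaining level say of the same climb? Its answer is a barrier of 20.5 kcal/mol in electronic energy above the separated molecules at ωB97X-D/6-311+G(d,p)//B3LYP-D3(BJ)/def2-SVP in the gas phase. As for the shift, in electronic energy in the gas phase, the change from B3LYP-D3(BJ)/def2-SVP to ωB97X-D/6-311+G(d,p)//B3LYP-D3(BJ)/def2-SVP raises the barrier, counted from the separated molecules, by 4.9 kcal/mol.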